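Which groups sit on the reacting atoms of `COC(=O)[C:6](/[CH:3]=[N:1]/c1ccc(OC)cc1)=[N+:7]=[N-:8]>>COC(=O)[c:6]1[cH:3][n:1](-c2ccc(OC)cc2)[n:8][n:7]1`? On the left, C6 carries a methyl ester group, bound through its carbonyl carbon, and a diazo unit made of N7 and N8, with the formal plus charge on N7 and the formal minus charge on N8. C3 bears one hydrogen and links C6 to N1. N1 carries a phenyl ring with a methoxy group para to the nitrogen.

The step drawn here, read from left to right, is a ring closure of an alpha-diazoimine to a 1,2,3-triazole.

How are the reacting atoms joined in the reactant? N1, C3, C6, N7 and N8 stand in an open row of five atoms. N1 is double-bonded to C3, C3 is single-bonded to C6, C6 is double-bonded to N7, and N7 is double-bonded to N8. N1 and N8 are the two ends of that row, and they share no bond.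

Which bond is new? N1-N8 forms, and it is the one bond that the drawing adds. No bond breaks as drawn. The product has a ring of five atoms, three of them nitrogen, with N8 between N1 and N7.

What becomes of the bonds inside the row? Written with alternating single and double bonds, the product shows that C3-C6 rises to a double bond and that N1-C3 and C6-N7 each drop to a single bond. The formal charges on N7 and N8 are absent from the product.

Every structure stays as optimised in the gas phase; a solvent model changes the energy alone; every barrier here is an electronic energy at B3LYP-D3(BJ)/def2-SVP; each barrier stands above the reactant at its lowest located minimum. From a conductor-like polarizable continuum model of acetonitrile to the SMD (solvation model based on density) continuum model of acetonitrile this step's barrier goes from 7.0 kcal/mol to 6.4 kcal/mol; that makes a shift of -0.6 kcal/mol. Among the steps counted for the class, 92 in all, the barrier shifts by a median of -0.6 kcal/mol, in eight of ten steps by -0.7 kcal/mol to -0.4 kcal/mol; this step is one of the counted; it lies within that span. Turning to a further step of this class, the class's rule gives that step's barrier in the SMD model of acetonitrile as the one in the conductor-like model of acetonitrile less 0.6 kcal/mol; the margin that goes with the estimate is 0.2 kcal/mol (so far does the span reach from its median); the margin is on the shift alone, not on how true either model is. For the step at hand, 7.0 kcal/mol less 0.6 kcal/mol gives 6.4 kcal/mol, the very value computed in the SMD model of acetonitrile, to the tenth; had nothing been taken off, 0.6 kcal/mol would lie between the two.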